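Notes to self, so I can rebuild this one from the drawings alone. Start with what sits where. In `C/[N:6]=[N+:1](/C)[O-:7]`, N6 carries a methyl group and is double-bonded to N1. N1 carries the second methyl group and is also bonded to O7, and the drawing puts a formal plus on N1 and a formal minus on O7. So the chain to keep in mind runs N6, N1, O7, with N1 in the middle and a reactive end on each side. The other partner is `C[C:5]#[CH:4]`. C4 is the alkyne end with one hydrogen on it, C5 carries a methyl group, and C4-C5 is the triple bond.

Now the product, `C[N:6]1[N:1](C)[O:7][C:5](C)=[CH:4]1`. It is a five-membered ring, and going round it I meet N6, N1, O7, C5 and C4. Two bonds form, N6-C4 and O7-C5. So the hydrogen-bearing end of the alkyne ends up on nitrogen, and the methyl-bearing end ends up on oxygen. N6-N1 drops to a single bond. C4-C5 is drawn triple in the reactant and double in the ring. The formal charges are gone from the product as drawn. No hydrogen changes its atom, and all three methyl groups stay where they started. N1 gains no new bond of its own: the chain adds across the alkyne through its two ends.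

That leaves three things open. How high is the saddle point between the two ends of the path? Where along the path does it lie? And do N6-C4 and O7-C5 change together or one after the other?

Two conventions for everything below. Barriers are counted from the complex of the two partners; unless something else is named they are given in electronic energy, in the gas phase, at B3LYP-D3(BJ)/def2-SVP. Also, the bond orders are of Wiberg's kind, in the IAO basis.

Walking from the reactant end, the landmark to find is the saddle point, and the transition state lies at 44% of the stretch of the path in which the bonds change. Its height comes out as a barrier of 29.4 kcal/mol in electronic energy above the complex of the two partners at B3LYP-D3(BJ)/def2-SVP in the gas phase. A second figure for the same saddle point is a barrier of 32.7 kcal/mol in electronic energy above the complex of the two partners at ωB97M-V/def2-TZVP//B3LYP-D3(BJ)/def2-SVP in the gas phase. Judged by how far the bond changes have come, the transition state is early.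

The thing to look at next is the pair of new bonds, on the product side of the saddle point. At 51% of the stretch of the path in which the bonds change the electronic energy at B3LYP-D3(BJ)/def2-SVP in the gas phase is 28.5 kcal/mol above the complex of the two partners, with N6-C4 at 1.98 Å (bond order 0.51), O7-C5 at 1.96 Å (0.46). Each new bond has its own mark on the path: N6-C4 is half changed at 50% of the stretch of the path in which the bonds change, and O7-C5 is half changed at 56% of that stretch. Along the path the bonds change in one stage.

Last stop is close to the product end, where the ring is all but there. Look at the same two bonds again, and at where the energy now stands against the starting complex. At 96% of the stretch of the path in which the bonds change the electronic energy at B3LYP-D3(BJ)/def2-SVP in the gas phase is 14.8 kcal/mol below the complex of the two partners, with N6-C4 at 1.53 Å (bond order 0.96), O7-C5 at 1.49 Å (0.95).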